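`CC(C)[N-:2]/[N+:8](C)=[N:6]/C.Cl[C:4]#[CH:9]>>CC(C)[N:2]1[N:8](C)[N:6](C)[CH:9]=[C:4]1Cl`

`C/[N:6]=[N+:8](\C)[N-:2]C(=O)C(F)(F)F.Cl[C:4]#[CH:9]>>C[N:6]1[N:8](C)[N:2](C(=O)C(F)(F)F)[C:4](Cl)=[CH:9]1`

Each of the two reactions drawn here, read from left to right, is a 1,3-dipolar cycloaddition of an azimine to an alkyne.

In the isopropyl member and the trifluoroacetyl member alike, the alkyne is chloroacetylene, with chlorine on C4 and hydrogen on C9. The azimine is also built the same way in both: a chain of three nitrogens running N2, N8, N6, with a methyl group on N8 and another on N6. As drawn, N2 carries the negative charge, N8 the positive charge, and N6 is double-bonded to N8.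

Two bonds form in each reaction, N6-C9 and N2-C4, and no bond breaks as drawn. N6-N8 drops to a single bond, and the triple bond C9-C4 drops to a double bond.

The one group that changes sits on N2, directly on an atom that takes on a new bond. In the isopropyl member, N2 carries an isopropyl group, a carbon bearing two methyl groups. In the trifluoroacetyl member, it carries a trifluoroacetyl group, a carbonyl carbon bearing a trifluoromethyl group.

Each product is a neutral five-membered ring of N2, N8, N6, C9 and C4. Chlorine stays on C4, next to N2, and hydrogen stays on C9, next to N6.

Electronic energy and the gas phase hold for every barrier here; one set of geometries, from B3LYP-D3(BJ)/def2-SVP, serves both levels; a barrier means, for both members, the height above the separated molecules; no lower barrier is named where the two lie within 1.0 kcal/mol.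

At B3LYP-D3(BJ)/def2-SVP the barrier is 12.0 kcal/mol for the isopropyl member and 8.3 kcal/mol for the trifluoroacetyl member: the two lie 3.7 kcal/mol apart, and the trifluoroacetyl member has the lower barrier.

At B3LYP-D3(BJ)/def2-TZVP, the isopropyl member has a barrier of 16.0 kcal/mol and the trifluoroacetyl member one of 13.4 kcal/mol: the trifluoroacetyl member has the lower one, by 2.6 kcal/mol.

Set against B3LYP-D3(BJ)/def2-SVP, B3LYP-D3(BJ)/def2-TZVP moves the isopropyl member's barrier by +4.0 kcal/mol and the trifluoroacetyl member's by +5.1 kcal/mol; with its sign, as the trifluoroacetyl member's barrier less the isopropyl member's, the gap reads -3.7 kcal/mol and then -2.6 kcal/mol: a move of 1.1 kcal/mol.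

With 532 pairs of 359 reactions of this class counted, a gap moves by 0.6 kcal/mol in the median where a barrier moves by 5.1 kcal/mol (sizes alone), and by 1.4 kcal/mol or less in eight pairs of ten; among the 355 pairs with a called gap at B3LYP-D3(BJ)/def2-SVP the order is the same at B3LYP-D3(BJ)/def2-TZVP for 311, the other way round for none and too close to call for 44; this pair is among those counted.

When a further pair of the class is taken up, the gap at B3LYP-D3(BJ)/def2-SVP carries over to B3LYP-D3(BJ)/def2-TZVP as it is, within 1.4 kcal/mol in eight cases of ten; a single barrier is another matter: its median move, 5.1 kcal/mol, is at least twice the gap's, 0.6 kcal/mol; what is counted is how the change of level carries through a pair, not the error of either level.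

With 1.1 kcal/mol, the move of this pair's gap lies within the 1.4 kcal/mol that eight of ten keep; the trifluoroacetyl member has the lower barrier at B3LYP-D3(BJ)/def2-SVP and at B3LYP-D3(BJ)/def2-TZVP alike: the order holds.

How often such an estimate holds was counted on some computed cases of the class; for further cases it may hold less often.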